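Reading the drawing, groups first. In `CC(C)(C)OC(=O)[CH:3]=[CH2:5]` the alkene carbon C3 carries one hydrogen and a tert-butyl ester group, attached through the ester's carbonyl carbon, and its partner C5 is a methylene end. In `FC(F)(F)[C:10](=[O:8])[O:2][OH:6]` the trifluoromethyl group sits on C10. C10 also carries O8 as its carbonyl oxygen and O2 as the inner oxygen of the peroxy chain, and that chain ends in O6 and H6. The whole step as drawn: `CC(C)(C)OC(=O)[CH:3]=[CH2:5].FC(F)(F)[C:10](=[O:8])[O:2][OH:6]>>CC(C)(C)OC(=O)[C@@H:3]1[CH2:5][O:6]1.FC(F)(F)[C:10]([OH:8])=[O:2]`. As drawn, from left to right, this step is an epoxidation of an alkene by a peracid (the Prilezhaev reaction). Two molecules stand on each side, all four neutral as drawn. The alkene becomes the epoxide `CC(C)(C)OC(=O)[C@@H:3]1[CH2:5][O:6]1`. Its ring has three members: two carbons and one oxygen. The peracid becomes trifluoroacetic acid, `FC(F)(F)[C:10]([OH:8])=[O:2]`. The peracid has three oxygens and the acid has two, O8 and O2. The missing one is O6: O6-O2 breaks, and O6 passes to the alkene carbons. C5-O6 forms, and C3-O6 forms in the same step. C5-C3 drops to a single bond. O6-H6 breaks as well, with H6 passing to O8, and H6-O8 forms. On the acid side, C10-O8 drops to a single bond and O2-C10 rises to a double bond. In the acid O8 is the hydroxyl oxygen and O2 the carbonyl oxygen. C3 is a stereocentre in the epoxide, drawn with one configuration, and C5 is the ring's methylene carbon. The geometries come from B3LYP-D3(BJ)/def2-SVP and stay the same at both levels; the energies are electronic, in the gas phase; by reaction energy is meant the difference between the separate, relaxed molecules of the two sides. This step's reaction energy is -47.7 kcal/mol at B3LYP-D3(BJ)/def2-SVP and -45.3 kcal/mol at B3LYP-D3(BJ)/def2-TZVP: the reaction energy shifts by +2.4 kcal/mol. In this class, with 503 steps counted, shifts run from +2.3 kcal/mol to +3.4 kcal/mol in eight cases of ten, with a median of +2.8 kcal/mol; this step, one of those counted, lies inside that span. With a further step of this class in hand, the estimate of the reaction energy at B3LYP-D3(BJ)/def2-TZVP is the value at B3LYP-D3(BJ)/def2-SVP plus 2.8 kcal/mol, give or take 0.6 kcal/mol, that span's farthest reach from its median; the margin is on the shift between the two levels alone, not on how accurate either level is. On this step: -47.7 kcal/mol plus 2.8 kcal/mol gives -44.9 kcal/mol; the calculation at B3LYP-D3(BJ)/def2-TZVP has -45.3 kcal/mol; the difference, 0.4 kcal/mol, is inside the margin.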